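The bonds to break in `CCCc1cccc(-[c:7]2[n:2][s:5][c:3](=O)[o:8]2)c1>>CCCc1cccc([C:7]#[N+:2][S-:5])c1.O=[C:3]=[O:8]` are C7-O8 and S5-C3, and the bonds that change order are C7-N2 and C3-O8. As drawn, from left to right, this step is a loss of carbon dioxide from a 1,3,4-oxathiazol-2-one to a nitrile sulfide.

Which atoms make up the ring of the reactant? The heterocycle of `CCCc1cccc(-[c:7]2[n:2][s:5][c:3](=O)[o:8]2)c1` is a five-membered ring with two carbons, one nitrogen, one sulfur and one oxygen. The ring runs from C7 through N2, S5, C3 and O8 back to C7.

What sits at the reacting atoms? C7 carries a benzene ring, and that benzene ring bears a propyl chain in the meta position to C7. C3 carries a carbonyl oxygen outside the ring. N2, S5 and O8 carry no substituent. The reactant is drawn with no formal charges.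

Is any bond made between atoms that were apart? Every bond of the products joins atoms already bonded in the reactant. The two breaks open the ring and divide it into two molecules. The nitrogen-sulfur bond stays, and so does the bond from C7 to the benzene ring. The propyl chain is the same on both sides of the arrow.

What is new in the products? In `CCCc1cccc([C:7]#[N+:2][S-:5])c1`, C7-N2 rises to a triple bond, N2 carries a formal positive charge, and S5 is a terminal atom with a formal negative charge. In `O=[C:3]=[O:8]`, C3-O8 rises to a double bond, and C3 now bears two double bonds to oxygen.

Gas phase, electronic energies, barriers from the reactant at its lowest located minimum; the geometries come from B3LYP-D3(BJ)/def2-SVP. Between B3LYP/def2-SVP and B3LYP-D3(BJ)/def2-SVP this step's barrier moves by -0.2 kcal/mol: from 33.7 kcal/mol to 33.5 kcal/mol. For that change the class's median is -0.2 kcal/mol over 97 steps computed alike; eight of ten lie between -0.4 kcal/mol and -0.1 kcal/mol; this step lies inside that span. Between B3LYP/def2-SVP and B3LYP-D3(BJ)/def2-SVP the class's median move is small, -0.2 kcal/mol: on a next step of this class computed alike it is the allowance that counts: 0.2 kcal/mol around the barrier at B3LYP/def2-SVP with the median added, as in eight of ten or more of these steps. Tried on this step: 33.5 kcal/mol expected, 33.5 kcal/mol found at B3LYP-D3(BJ)/def2-SVP: off by 0.0 kcal/mol, inside the allowance. With the geometries unchanged, a better level, ωB97M-V/def2-TZVP, gives this step a barrier of 41.0 kcal/mol.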